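Read off `CCOC(=O)C1(C)CC[C:9](=[O+:3][O-:8])[CH2:2]C1>>CCOC(=O)[C@]1(C)CC[C:9]([O:3][OH:8])=[CH:2]C1`, the groups at the reacting atoms: C9 is a ring carbon carrying the carbonyl oxide unit, with O3 double-bonded to C9 and formally positive, and O8 attached to O3 and formally negative. The step drawn here, read from left to right, is a 1,4-shift of a hydrogen from the syn alkyl group of a carbonyl oxide to its end oxygen. The reactant's ring is six-membered and all carbon. C2 is a ring methylene next to C9, and H2 is one of its two hydrogens. The other ring neighbour of C2 is a further methylene, and that one is joined to the quaternary ring carbon, which bears a methyl group and an ethyl ester group. Two more methylenes link that quaternary carbon to C9 on the other side. The bond H2-C2 breaks and the bond H2-O8 forms. Between the heavy atoms, C2-C9 rises to a double bond and C9-O3 drops to a single bond. The product is a neutral cyclohexene with a new ring double bond between C2 and C9; C9 now bears a hydroperoxy group ending in O8 and H2, and C2 bears one hydrogen. Harmonic frequencies, geometries and energies all come from B3LYP-D3(BJ)/def2-SVP; an ideal gas, 1 atm, 298.15 K; both barriers are heights above the reactant at its lowest located minimum; throughout this class one molecule passes through the saddle point. A free energy of activation holds more than the electronic barrier: the changes in zero-point energy and thermal enthalpy, and the entropy change times minus the temperature. The electronic barrier of this step, 16.8 kcal/mol, becomes 14.8 kcal/mol in free energy: the correction amounts to -2.0 kcal/mol. Over 63 counted steps of the class: a median correction of -2.4 kcal/mol, -3.4 kcal/mol to -2.0 kcal/mol for four in five; this step's correction lies at the upper end of that range. An estimate for a further step of the class: its electronic barrier with 2.4 kcal/mol taken off, give or take 1.0 kcal/mol; at least four counted steps in five bear that out. Checked on this step itself: 14.4 kcal/mol from the rule, 14.8 kcal/mol from the calculation, a distance of 0.4 kcal/mol, inside the margin.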